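One line of structures starts it off: `C[Si:3](C)(C)[C:4](C1CCCC1)=[O:2]>>C[Si:3](C)(C)[O:2][C:4]C1CCCC1`. At a glance the forecaster reasoned that the silyl group would walk from the acyl carbon to the carbonyl oxygen next door. The step drawn here, read from left to right, is a 1,2-shift of silicon from carbon to oxygen in an acylsilane.

On the left, silicon carries three methyl groups and is bonded to C4, and C4 also carries a cyclopentyl ring of five carbons and a double bond to O2. On the right, silicon sits on O2, and C4 is left with two bonds, one to O2 and one to the ring. Read across the arrow, Si3-O2 forms, Si3-C4 breaks and C4-O2 drops to a single bond.

The forecaster pictured silicon keeping four bonds throughout. It reasoned that the bond to C4 would lengthen as the bond to O2 shortened, with silicon bridging the two atoms at the top of the climb. The forecaster argued that the high affinity of silicon for oxygen would be the driving force. The forecaster judged that the product would be a singlet carbene on C4, with only the oxygen lone pair and the cyclopentyl group to support it. A carbene should be far less stable than a carbonyl compound. The forecaster concluded that the step should be strongly uphill, and that such a step should have a transition state close to its product. It expected the silicon-carbon bond to be largely broken there and the silicon-oxygen bond to be well on the way to its final length. The forecaster reasoned that a polar bond would have to break in a bridged arrangement while the carbonyl pi system was given up, and that the uphill energy of the step would take up much of the barrier. For the geometry, the forecaster expected a silicon-carbon bond stretched well beyond its normal length and a silicon-oxygen bond already close to a normal single bond. All of this would make the transition state late.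

Now the calculation. The optimised transition state has a single imaginary frequency of 173i cm-1, and the path runs in one stage. In that motion, of the stretching of the two forming and breaking bonds in the imaginary mode, Si3-O2 makes up 43%, and of the stretching of the two forming and breaking bonds in the imaginary mode, Si3-C4 makes up 57%.

Energies come next. The level is ωB97M-V/def2-TZVP//B3LYP-D3(BJ)/def2-SVP in the gas phase and the energies are given in electronic energy, unless something else is named; a barrier is counted from the reactant at its lowest located minimum. The step as a whole carries a 23.7 kcal/mol reaction energy in electronic energy between the separate, relaxed molecules of the two sides at ωB97M-V/def2-TZVP//B3LYP-D3(BJ)/def2-SVP in the gas phase. The climb itself comes out as a 30.0 kcal/mol barrier in electronic energy above the reactant at its lowest located minimum at ωB97M-V/def2-TZVP//B3LYP-D3(BJ)/def2-SVP in the gas phase. The blind forecast of 34.0 kcal/mol for the barrier in electronic energy above the reactant at its lowest located minimum at ωB97M-V/def2-TZVP//B3LYP-D3(BJ)/def2-SVP in the gas phase lies 4.0 kcal/mol over the calculated value.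

Now the two bonds at silicon. Silicon begins on carbon, with Si3-C4 at 1.95 Å at the reactant end of the path. Next comes Si3-C4 at 2.06 Å at the transition state. The forecast of 2.30 Å for Si3-C4 is 0.24 Å longer than the calculated value.

On the oxygen side the optimised structure has Si3-O2 at 1.87 Å. The forecast of 1.80 Å for Si3-O2 is 0.07 Å shorter than the calculated value and counts as a hit. The path ends with Si3-O2 at 1.75 Å at the product end of the path.

Bond orders take the story further. By bond order is meant the Wiberg bond order in the IAO basis, by charge the IAO charge, at B3LYP-D3(BJ)/def2-SVP. Computed values are a bond order of 0.42 for Si3-O2 at the transition state, a bond order of 0.47 for Si3-C4 and a bond order of 1.60 for C4-O2. Si3-O2 has made 60% of its change in bond order, and Si3-C4 has made 46% of its change in bond order. On average the two forming and breaking bonds stand at 53% of their change in bond order, with a synchronicity of 0.86 at the transition state. The blind forecast that the transition state would be late does not hold: the saddle point is central.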